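In `CC(=O)[C:5]#[N+:9][S-:7]` an acetyl group sits on C5, and C5 is drawn with a triple bond to N9, which in turn carries S7. N9 bears the formal positive charge and S7 the formal negative charge. In `COC[C:2]#[N:6]` a methoxymethyl group sits on C2, and C2 is drawn with a triple bond to N6, the nitrogen of the cyano group. The carbonyl carbon of the acetyl group is the direct neighbour of C5, and the methylene carbon of the methoxymethyl group is the direct neighbour of C2. The step as drawn runs `CC(=O)[C:5]#[N+:9][S-:7].COC[C:2]#[N:6]>>COC[c:2]1[s:7][n:9][c:5](C(C)=O)[n:6]1`. As drawn, from left to right, this step is a 1,3-dipolar cycloaddition of a nitrile sulfide to a nitrile.

Two bonds form: C5-N6 and S7-C2. C5 and S7 are the two ends of the chain C5, N9, S7, and C2 and N6 are the two atoms of the cyano group. The product holds a ring of five atoms. Going round it, one meets C2, S7, N9, C5 and N6. The acetyl group stays on C5, between N9 and N6, and the methoxymethyl group stays on C2, between S7 and N6. C5-N9 and N6-C2, drawn triple in the reactants, both stand in that ring.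

From here on the path is followed from the reactant end. For its energies, barriers are counted from the complex of the two partners; unless something else is named they are given in electronic energy, in the gas phase, at B3LYP-D3(BJ)/def2-SVP. By bond order is meant the Wiberg bond order in the IAO basis. Where does the transition state lie? The transition state lies at 32% of the stretch of the path in which the bonds change. The two pairs of atoms to read there are C5 with N6 and S7 with C2. At 32% of the stretch of the path in which the bonds change the electronic energy at B3LYP-D3(BJ)/def2-SVP in the gas phase is 10.0 kcal/mol above the complex of the two partners, with C5-N6 at 2.13 Å (bond order 0.26), S7-C2 at 2.59 Å (0.24).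

How high is the barrier? The calculation finds a barrier in electronic energy above the complex of the two partners at B3LYP-D3(BJ)/def2-SVP in the gas phase that comes to 10.0 kcal/mol. Beside it stands a barrier in electronic energy above the complex of the two partners at ωB97M-V/def2-TZVP//B3LYP-D3(BJ)/def2-SVP in the gas phase that comes to 12.5 kcal/mol.

How far have the two forming bonds come at the transition state? The two forming bonds have made 21% of their change in bond order at the transition state, on average: by that measure (under 40% early, over 60% late) it is early; where it lies on the way, in per cent of the stretch, is another measure. The path has a single stage.

How do C5-N6 and S7-C2 stand beyond the transition state? At 74% of the stretch of the path in which the bonds change the electronic energy at B3LYP-D3(BJ)/def2-SVP in the gas phase is 17.0 kcal/mol below the complex of the two partners, with C5-N6 at 1.56 Å (bond order 0.95), S7-C2 at 2.17 Å (0.77). The point at 74% of that stretch is not the path's end: its energy stands 27.3 kcal/mol above the minimum at the product end of the path. The step comes out with a reaction energy of -44.3 kcal/mol in electronic energy between the minima at the two ends of the path at B3LYP-D3(BJ)/def2-SVP in the gas phase.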